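The azide `Fc1c(F)c(F)c([N:3]=[N+:4]=[N-:2])c(F)c1F` is a chain of three nitrogens: N3 carries the pentafluorophenyl ring, N4 stands in the middle, and N2 is the terminal nitrogen with no group on it. The alkene `C/[CH:8]=[CH:5]\[N+](=O)[O-]` has two carbons joined by the double bond: C5 carries the nitro group and C8 carries the methyl group. Each end of the nitrogen chain can bond to either alkene carbon, and that gives a fork with two paths.

One path is drawn as `Fc1c(F)c(F)c([N:3]=[N+:4]=[N-:2])c(F)c1F.C/[CH:8]=[CH:5]\[N+](=O)[O-]>>C[C@H:8]1[N:2]=[N:4][N:3](c2c(F)c(F)c(F)c(F)c2F)[C@H:5]1[N+](=O)[O-]`. Here N3-C5 forms and N2-C8 forms, and the nitro-bearing carbon ends up at the substituted nitrogen. The rival path is drawn as `Fc1c(F)c(F)c([N:3]=[N+:4]=[N-:2])c(F)c1F.C/[CH:8]=[CH:5]\[N+](=O)[O-]>>C[C@H:8]1[N:3](c2c(F)c(F)c(F)c(F)c2F)[N:4]=[N:2][C@H:5]1[N+](=O)[O-]`. Here N3-C8 forms and N2-C5 forms, and the nitro-bearing carbon ends up at the terminal nitrogen. Both paths make two nitrogen-carbon bonds, and in both C5-C8 and N3-N4 drop to single bonds. Each product holds a ring of five atoms, three nitrogens and two carbons. Next to the aryl-bearing nitrogen stands the nitro-bearing carbon in `C[C@H]1N=NN(c2c(F)c(F)c(F)c(F)c2F)[C@H]1[N+](=O)[O-]` and the methyl-bearing carbon in `C[C@@H]1[C@H]([N+](=O)[O-])N=NN1c1c(F)c(F)c(F)c(F)c1F`.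

From the structures alone the nitro group should pull density from C8 and should leave C8 the electrophilic end of the alkene. The forecaster mistook N2 for the more nucleophilic end, which in an azide is the substituted nitrogen, N3. From that mistaken premise it reasoned that the pairing of N2 with C8 would let negative charge develop on C5 next to the nitro group. On the same premise the forecaster argued that the rival pairing would place that charge on the methyl-bearing carbon, where it would go unstabilized. The forecaster judged that the pentafluorophenyl group would trim this bias and not overturn it. The forecaster expected that the path with the nitro-bearing carbon at the substituted nitrogen would have the lower barrier.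

Unless the sentence names something else, read every energy as electronic energy at ωB97M-V/def2-TZVP on geometries from B3LYP-D3(BJ)/def2-SVP in the gas phase and every barrier as measured from the separated molecules. The blind forecast that the nitro-bearing carbon at substituted nitrogen path would have the lower barrier does not hold: the barrier in electronic energy above the separated molecules at ωB97M-V/def2-TZVP//B3LYP-D3(BJ)/def2-SVP in the gas phase on the nitro-bearing carbon at terminal nitrogen path, 16.1 kcal/mol, and that on the nitro-bearing carbon at substituted nitrogen path, 16.6 kcal/mol, are about the same.

Each path now leads to its transition state. At the saddle point of the path to `C[C@H:8]1[N:2]=[N:4][N:3](c2c(F)c(F)c(F)c(F)c2F)[C@H:5]1[N+](=O)[O-]` the reacting atoms form a ring of five atoms. Bond progress and charges come next: by bond order is meant the Wiberg bond order in the IAO basis, by charge the IAO charge, at B3LYP-D3(BJ)/def2-SVP. The optimised structure of that path has 2.15 Å for N3-C5 and 1.99 Å for N2-C8 at the transition state of the nitro-bearing carbon at substituted nitrogen path. N2-C8 is further along than N3-C5 at the transition state of the nitro-bearing carbon at substituted nitrogen path. The rival saddle point shows 2.09 Å for N3-C8 and 2.13 Å for N2-C5 at the transition state of the nitro-bearing carbon at terminal nitrogen path. At the transition state of the nitro-bearing carbon at terminal nitrogen path, N3-C8 and N2-C5 are about equally far along. Along the reaction coordinate, the transition state is early in both paths.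

On the two nitrogens that take up new bonds, the two paths are about the same in the charge on N3 and the charge on N2, all at the transition state. The alkene carbons carry the contrast. The calculation has C5 with a charge of -0.09 e at the transition state of the nitro-bearing carbon at substituted nitrogen path and C8 with a charge of -0.09 e. The rival path has C5 with a charge of -0.13 e at the transition state of the nitro-bearing carbon at terminal nitrogen path and C8 with a charge of -0.05 e. The guess that the rival pairing would place the negative charge on the methyl-bearing carbon does not hold, as C5 is the more negative of the two there.

Set side by side, the barrier in electronic energy above the separated molecules at ωB97M-V/def2-TZVP//B3LYP-D3(BJ)/def2-SVP in the gas phase of the nitro-bearing carbon at substituted nitrogen path and that of the nitro-bearing carbon at terminal nitrogen path lie 0.5 kcal/mol apart, which counts as about the same. The nitro-bearing carbon at terminal nitrogen path and the nitro-bearing carbon at substituted nitrogen path lie too close to name a winner. A second pair of barriers belongs beside these. The barrier in electronic energy above the separated molecules at B3LYP-D3(BJ)/def2-SVP in the gas phase on the nitro-bearing carbon at terminal nitrogen path, 10.7 kcal/mol, and that on the nitro-bearing carbon at substituted nitrogen path, 10.4 kcal/mol, are about the same. The products remain. The reaction energy in electronic energy between the separate, relaxed molecules of the two sides at ωB97M-V/def2-TZVP//B3LYP-D3(BJ)/def2-SVP in the gas phase on the nitro-bearing carbon at substituted nitrogen path, -33.9 kcal/mol, is lower than that on the nitro-bearing carbon at terminal nitrogen path, -29.0 kcal/mol.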